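Which groups sit on the reacting atoms? I read them off the drawing: `N#Cc1cccc([N:3]=[N+:7]=[N-:6])c1.C/[CH:9]=[CH:2]/CC#N>>C[C@@H:9]1[N:3](c2cccc(C#N)c2)[N:7]=[N:6][C@H:2]1CC#N`. N3 bears an aryl ring with a cyano group at the meta position. N6 is the terminal nitrogen and bears no group. C9 bears a methyl group. C2 bears a cyanomethyl group. The alkene is drawn trans. Two bonds must form, N3-C9 and N6-C2. C9-C2 drops to a single bond, and so does N3-N7. The product holds a five-membered ring.

As drawn, from left to right, this step is a 1,3-dipolar cycloaddition of an azide to an alkene.

I have no number yet, so I take up what a forecaster made of these structures. The forecaster judged the alkene only weakly activated. It reasoned that the methyl and cyanomethyl groups would leave it close to a plain dialkylalkene. It thought the cyano group would lower the azide's orbital energies somewhat, but it reasoned that the alkene could not exploit this strongly. It expected the two internal alkene carbons to raise the barrier against a terminal alkene. It also expected the lost conjugation between aryl ring and azide to push the barrier up. The forecaster judged the step thermally sluggish. For the reaction energy, the forecaster reasoned that two new bonds would replace a carbon-carbon pi bond and the azide pi system. It expected a clearly exothermic step that ring closure and the lost azide pi system would temper.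

Now I want the height of the climb. I fix my terms: what follows is electronic energy at ωB97M-V/def2-TZVP on geometries from B3LYP-D3(BJ)/def2-SVP in the gas phase, with each barrier counted from the separated molecules, wherever nothing else is named. The calculation gives an 18.1 kcal/mol barrier above the separated molecules, in electronic energy at ωB97M-V/def2-TZVP//B3LYP-D3(BJ)/def2-SVP in the gas phase. The blind forecast of 25.0 kcal/mol for the barrier in electronic energy above the separated molecules at ωB97M-V/def2-TZVP//B3LYP-D3(BJ)/def2-SVP in the gas phase lies 6.9 kcal/mol over the calculated value.

I keep this saddle point and go through the kinds of energy. With zero-point energy I have a 19.1 kcal/mol barrier above the separated molecules, in electronic energy with zero-point energy at ωB97M-V/def2-TZVP//B3LYP-D3(BJ)/def2-SVP in the gas phase. Enthalpy gives an 18.6 kcal/mol barrier above the separated molecules, in enthalpy at ωB97M-V/def2-TZVP//B3LYP-D3(BJ)/def2-SVP in the gas phase.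

The free energy of activation is the gap in free energy between the saddle point and the starting molecules, the quantity on which a rate constant depends.

Harmonic free energy yields a 32.0 kcal/mol barrier above the separated molecules, in free energy (harmonic, 1 atm) at ωB97M-V/def2-TZVP//B3LYP-D3(BJ)/def2-SVP in the gas phase. A change of standard state brings a 30.1 kcal/mol barrier above the separated molecules, in free energy (harmonic, 1 M) at ωB97M-V/def2-TZVP//B3LYP-D3(BJ)/def2-SVP in the gas phase. Treating the low modes separately, I note a 33.3 kcal/mol barrier above the separated molecules, in free energy (low modes after Grimme, 1 atm) at ωB97M-V/def2-TZVP//B3LYP-D3(BJ)/def2-SVP in the gas phase. That treatment at the other standard state leaves me with a 31.4 kcal/mol barrier above the separated molecules, in free energy (low modes after Grimme, 1 M) at ωB97M-V/def2-TZVP//B3LYP-D3(BJ)/def2-SVP in the gas phase.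

Next I hold the geometries and change the method. The barrier in electronic energy above the separated molecules in the gas phase, always with the saddle point and the minima on both sides as optimised at B3LYP-D3(BJ)/def2-SVP, comes to 11.7 kcal/mol at B3LYP-D3(BJ)/def2-SVP, 15.3 kcal/mol at M06-2X/6-31G(d), 17.0 kcal/mol at ωB97X-D/6-311+G(d,p) and 18.1 kcal/mol at ωB97M-V/def2-TZVP. Against the geometry's own level, I take one method at a time. In electronic energy in the gas phase, the change from B3LYP-D3(BJ)/def2-SVP to M06-2X/6-31G(d)//B3LYP-D3(BJ)/def2-SVP raises the barrier, counted from the separated molecules, by 3.6 kcal/mol. In electronic energy in the gas phase, the change from B3LYP-D3(BJ)/def2-SVP to ωB97X-D/6-311+G(d,p)//B3LYP-D3(BJ)/def2-SVP raises the barrier, counted from the separated molecules, by 5.3 kcal/mol.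

Where does the step lead? The path ends with a reaction energy of -24.6 kcal/mol between the minima at the two ends of the path, in electronic energy at ωB97M-V/def2-TZVP//B3LYP-D3(BJ)/def2-SVP in the gas phase. The geometry's own level has a reaction energy of -19.8 kcal/mol between the minima at the two ends of the path, in electronic energy at B3LYP-D3(BJ)/def2-SVP in the gas phase. The two sides show a reaction energy of -32.1 kcal/mol between the separate, relaxed molecules of the two sides, in electronic energy at ωB97M-V/def2-TZVP//B3LYP-D3(BJ)/def2-SVP in the gas phase. The blind forecast of -29.0 kcal/mol for the reaction energy in electronic energy between the separate, relaxed molecules of the two sides at ωB97M-V/def2-TZVP//B3LYP-D3(BJ)/def2-SVP in the gas phase lies 3.1 kcal/mol over the calculated value.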